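How high is the barrier of this step? Leave that open for a moment and look at the drawing first: `[Pd+:2]([c:6]1c(c(C)cc(c1)C[C@@H]1CN=C(N)N=C1N)N)(<-[P:5](C1CCCCC1)(C1CCCCC1)C1CCCCC1)<-[OH:3][B-:4]1(OCCO1)[c:1]1ccc(cc1)F>>[Pd:2]([c:1]1ccc(cc1)F)([c:6]1c(c(cc(C[C@@H]2CN=C(N=C2N)N)c1)C)N)(<-[P:5](C1CCCCC1)(C1CCCCC1)C1CCCCC1)<-[OH:3][B:4]1OCCO1`. Both energies and geometries rest on a neural network potential, OrbMol v2. Begin on the left of the arrow, with the metal. Pd2 holds an aryl ring through C6. That ring bears an amino group, a methyl group and a methylene link to a six-membered ring with two ring nitrogens and two amino groups. Pd2 carries tricyclohexylphosphine through P5. What else touches the metal? The oxygen O3, a hydroxyl group that hands both its electrons to Pd2 and stays bonded to B4. Now look at B4 itself: it sits in a five-membered ring with two further oxygens and an ethane bridge, and it carries a fluorophenyl ring through C1. Which group moves? The fluorophenyl ring. In kind, the step is a transmetalation from boron to palladium. Pd2-C1 forms and C1-B4 breaks. The drawing leaves the geometry open, and you can put that as questions. Where does C1 sit before the step? At the start C1 is bound to B4 and already reaches the fourth site on Pd2. How does the metal reach for it? Before the step Pd2-C1 is 2.36 Å, at the transition state 2.16 Å, after the step 2.05 Å. What happens at boron? C1-B4 is 1.64 Å before the step and 2.00 Å in the transition structure. The total of the angles between the oxygens at B4 is 324° before the step, 341° at the transition state and 360° after the step. And the other bonds on Pd2? Before the step Pd2-P5 is 2.26 Å, at the saddle point 2.31 Å, after the step 2.37 Å. Before the step Pd2-O3 is 2.15 Å, at the saddle point 2.19 Å. Pd2-C6 moves from 1.99 Å before the step to 1.98 Å in the transition state and to 1.98 Å after the step. How are the groups arranged at the top of the path? Around Pd2, C1 faces P5 and O3 faces C6 in the transition state. After the arrow, Pd2 holds both aryl rings, the phosphine and O3, and B4 carries three oxygens. The potential aims to copy ωB97M-V in def2-TZVPD. Now back to your first question. Gas-phase electronic energy is meant, counted from the first minimum. The step has to pass a barrier of 11.9 kcal/mol. The path was traced from a single initial conformer. The end minus the start is -0.5 kcal/mol, too little to call one the lower. Your walk ends here, with this single step. The other steps of the cycle were not computed.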